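What could the forecaster see? The structures, the list of bonds that change, the level and the medium; it had no energy, no distance and no orbital to work with. So the place to begin is what the drawing itself allows.

The reaction as drawn is `C/[C:5](C1OCCO1)=[S+:1]\[O-:6].O=C[CH:3]=[CH2:8]>>C[C@@:5]1(C2OCCO2)[S:1][O:6][CH2:8][C@H:3]1C=O`. As drawn, from left to right, this step is a 1,3-dipolar cycloaddition of a sulfine (a thiocarbonyl oxide) to an alkene. Partner A is `C/[C:5](=[S+:1]\[O-:6])C1OCCO1`, which bears S1, C5 and O6, and partner B is `[CH2:8]=[CH:3]C=O`, which bears C3 and C8.

Read the drawing atom by atom. In partner A, C5 carries a methyl group and a dioxolane ring and is double-bonded to S1, which bears the formal positive charge. O6 is bonded to S1 and bears the formal negative charge. In partner B, C3 carries the formyl group and C8 is the methylene end of the double bond. Two bonds form, C5-C3 and O6-C8. C5-S1 drops to a single bond, and C3-C8 drops to a single bond. S1-O6 is drawn single on both sides. The drawn product has a ring of five atoms: S1, O6, C8, C3 and C5. The dioxolane ring and the methyl group stay on C5, and the formyl group stays on C3.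

What can be argued from such a drawing? The forecaster pictured O6 as the negative end of the dipole and as the most nucleophilic site. The forecaster judged C8 to be the most electrophilic site, and it reasoned that the aldehyde group would draw density away from that carbon. That pairing would make O6-C8 the tighter of the two forming bonds. C5 should be the harder end, and it would also have to meet C3 with its formyl group. The forecaster expected C5-C3 to be stretched well beyond O6-C8 at the transition state. The forecaster concluded that the transition state would be central. The forecaster judged partner B to be electron-poor, and it expected the fully substituted C5 and the exo, s-trans arrangement to raise the barrier somewhat.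

Each of those claims needs a number. Any height needs its terms, and here the level is ωB97M-V/def2-TZVP//B3LYP-D3(BJ)/def2-SVP in the gas phase and the energies are given in electronic energy, unless something else is named; a barrier is counted from the separated molecules.

How do the two ends of the step lie against each other? The calculation has a reaction energy of -31.6 kcal/mol in electronic energy between the separate, relaxed molecules of the two sides at ωB97M-V/def2-TZVP//B3LYP-D3(BJ)/def2-SVP in the gas phase. Does anything stop between those ends? The path has a single stage, and its saddle point has a single imaginary frequency of 425i cm-1.

How high is that saddle point? The step faces a barrier of 20.6 kcal/mol in electronic energy above the separated molecules at ωB97M-V/def2-TZVP//B3LYP-D3(BJ)/def2-SVP in the gas phase. The blind forecast of 19.5 kcal/mol for the barrier in electronic energy above the separated molecules at ωB97M-V/def2-TZVP//B3LYP-D3(BJ)/def2-SVP in the gas phase was 1.1 kcal/mol too low, which counts as a hit.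

A height says nothing about shape, so the two forming bonds have to be measured one at a time. Take the carbon-carbon contact. The optimised structure has a C5-C3 distance of 2.37 Å at the transition state. The forecast of 2.40 Å for C5-C3 was 0.03 Å too long, which counts as a hit. Now the carbon-oxygen contact, where the same structure has an O6-C8 distance of 1.96 Å. The forecast of 2.05 Å for O6-C8 was 0.09 Å too long, which counts as a hit.

What do those distances have to reach? The product end of the path has a C5-C3 distance of 1.57 Å at the product end of the path and an O6-C8 distance of 1.42 Å.

Which motion carries the system across the saddle point? C5-C3 makes up 43% of the stretching of the two forming bonds in the imaginary mode, and O6-C8 makes up 57% of the stretching of the two forming bonds in the imaginary mode.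

Which pairing of frontier orbitals lies nearer? The gap from the HOMO of partner B to the LUMO of partner A at B3LYP-D3(BJ)/def2-SVP, 5.2 eV, is larger than the gap from the HOMO of partner A to the LUMO of partner B at B3LYP-D3(BJ)/def2-SVP, 4.6 eV.

One further measure is needed, and the charges are IAO charges and the bond orders are of Wiberg's kind, in the IAO basis, at B3LYP-D3(BJ)/def2-SVP. In those terms the computed structure has a C5-C3 bond order of 0.30 at the transition state and an O6-C8 bond order of 0.45. The bonds already present in the partners show a C5-S1 bond order of 1.31, a C3-C8 bond order of 1.41 and an S1-O6 bond order of 1.09.

Has charge moved across at this point? Partner A has given up 0.04 e of charge at the transition state, and partner B has taken up 0.04 e of charge at the transition state.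

How far along is the step as a whole? C5-C3 has made 32% of its change in bond order at the transition state, and O6-C8 has made 46% of its change in bond order. The two forming bonds have made 39% of their change in bond order on average, with a synchronicity of 0.81 at the transition state. The blind forecast that the transition state would be central does not hold: the saddle point is early.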